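On the ring of `C[n:1]1[n:4][n:5][c:9](-c2cccc(Cl)c2)[n:6]1` two atoms carry a group: N1 bears a methyl group and C9 bears a chlorophenyl group, whose chlorine stands meta to the bond that joins this aryl ring to C9. N4, N5 and N6 bear no group at all. The reaction as drawn is `C[n:1]1[n:4][n:5][c:9](-c2cccc(Cl)c2)[n:6]1>>C[N-:1][N+:6]#[C:9]c1cccc(Cl)c1.[N:4]#[N:5]`. As drawn, from left to right, this step is a loss of dinitrogen from a 2,5-disubstituted tetrazole to a nitrile imine.

The reactant is a neutral five-membered ring of four nitrogen atoms and one carbon atom. Going round it, the methyl-bearing N1 is joined to N4, N4 to N5, N5 to C9, C9 to N6, and N6 back to N1. C9 is the one ring carbon, so both of its ring neighbours are nitrogen atoms, N5 on one side and N6 on the other. The methyl group sits on one end of the bond N1-N4, and the chlorophenyl group sits on one end of the bond C9-N5; N6 lies between the two substituted atoms. Two bonds break, C9-N5 and N1-N4, and no pair of atoms that is apart in the reactant is bonded in a product. These two bonds are the links that tie N4 and N5 to the remainder of the ring, so the ring opens and the pair leaves as `[N:4]#[N:5]`, dinitrogen. In that molecule N4-N5 is drawn as a triple bond. The other product, `C[N-:1][N+:6]#[C:9]c1cccc(Cl)c1`, is an open chain: the methyl carbon, N1, N6, C9 and the aryl carbon stand in a row. C9-N6 is drawn there as a triple bond, with a formal positive charge on N6 and a formal negative charge on N1; the reactant as drawn holds no formal charge. The methyl group stays on N1 and the chlorophenyl group stays on C9, so the groups found at the two breaking bonds are still there in the open chain, one on each side of N6.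

Energies are electronic, at B3LYP-D3(BJ)/def2-SVP in the gas phase, counted from the minimum at the reactant end of the path; how far a bond has come means the share made of its change in Wiberg bond order between the path's two ends. 44.4 kcal/mol up to the saddle point, +25.9 kcal/mol from end to end of the path. The saddle point in numbers: C9-N5 1.83 Å (bond order 0.50) and N1-N4 2.16 Å (bond order 0.32). On the mean the two breaking bonds have come 69% of their way at the saddle point; the 278 steps of its class computed alike show a median of 68%, eight of ten between 67% and 71%: this step lies inside that span. Halved at the median of their reaction energies, +19.6 kcal/mol, these steps show a median of 68% at the saddle points of the less uphill half and of 68% in the other half: within a point of each other: in this class the two halves do not part; this step is of the more uphill half. Over 159 classes computed alike the classes' saddle points lie at a median of 26% in the most downhill third of the classes, by their median reaction energies (-108.0 kcal/mol to -34.6 kcal/mol), of 39% in the middle third and of 51% in the third at the uphill end (-9.5 kcal/mol to +38.3 kcal/mol); this step's class, at +19.6 kcal/mol, stands in the last third; for related steps textbooks know this direction, the more downhill the earlier the saddle point, as the Hammond postulate. Eight of ten or more of the steps of this step's class keep within 3 points of its median; allow for as much on a next step of the class.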